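`C[CH:1]=[C:2]=O.COC[CH:9]=[O:4]`

C1-C9 forms and C2-O4 forms, while C1-C2 drops to a single bond and C9-O4 drops to a single bond. The two bonds that lose order both remain in the product as single bonds, and the two new bonds join the partners at both ends.

One partner is methylketene, `C[CH:1]=[C:2]=O`. Its three heavy atoms of interest form a chain of two double bonds, running from C1 through C2 to the oxygen on C2. C1 carries a methyl group and one hydrogen. C2 carries no substituent beyond C1 and its oxygen.

The other partner is methoxyacetaldehyde, `COC[CH:9]=[O:4]`. C9 is its carbonyl carbon and O4 its carbonyl oxygen. C9 carries one hydrogen and a methoxymethyl group, whose methylene carbon is the direct neighbour of C9 and whose ether oxygen stands one carbon further out. That ether oxygen and its methyl group are bonded in the product exactly as in the aldehyde.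

The product is `COC[C@H:9]1[C@H:1](C)[C:2](=O)[O:4]1`. Its ring is four-membered and holds three carbon atoms and one oxygen atom. Going round it, the atoms run C9, C1, C2, O4 and back to C9. C1 is now a ring carbon between C9 and C2, and it still bears its methyl group and its hydrogen. C9 is a ring carbon between C1 and O4, and it still bears its methoxymethyl group and its hydrogen. The methyl and methoxymethyl groups therefore stand on adjacent ring atoms, each of which is drawn as a stereocentre with a defined configuration. C2 keeps its oxygen as a carbonyl group outside the ring, and O4 is the ring oxygen, so C2 and O4 make up the ester linkage of the ring.

This reaction's class has a card, which rests on 30 reactions of our own computing; each is, as drawn, a [2+2] cycloaddition of a ketene with a carbonyl compound to a beta-lactone, and has a path that joins its two ends; all of them pair a monosubstituted ketene with an aliphatic aldehyde, come from parent structures in which the group on the ketene's end carbon and the group on the aldehyde's carbonyl carbon are varied, and have 7 to 9 non-hydrogen atoms in all. Energies are electronic energies at ωB97M-V/def2-TZVP//B3LYP-D3(BJ)/def2-SVP in the gas phase; a barrier counts from the separated molecules. Eight of ten barriers of the card lie between 11.7 kcal/mol and 23.1 kcal/mol; the median is 18.2 kcal/mol. How far such an estimate carries, the members show: left out in turn and given the median of the others, they are missed by 3.0 kcal/mol on the mean; for 50% of them the estimate lies within two kcal/mol. The card's estimate for this reaction, made without it, comes to 18.2 kcal/mol. The barrier from the calculation itself is 21.9 kcal/mol. Among the card's barriers this one lies inside the span that holds eight of ten. The estimate came out 3.7 kcal/mol too low, a miss larger than the card's mean error of 3.0 kcal/mol. At the saddle point, C1-C9 measures 2.32 Å to 2.46 Å in eight of ten of the card's reactions, 2.40 Å by the card's estimate and 2.39 Å in the calculation; C2-O4 measures 1.59 Å to 1.80 Å in eight of ten of the card's reactions, 1.75 Å by the card's estimate and 1.73 Å in the calculation. Judged by how far the bond changes have come, the transition state is early.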